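The bonds that have to be made and broken in `C/[C:5](=[CH:6]/[C:3](c1ccccn1)=[O:7])[O:4][SiH:1](C)C>>C[C:5](/[CH:6]=[C:3](/c1ccccn1)[O:7][SiH:1](C)C)=[O:4]` are two: O7-Si1 forms and O4-Si1 breaks. Every other change lies on the chain between those two oxygens. In the structure on the left, C5 carries a methyl group, is double-bonded to C6 and holds O4, which bears the silicon. C6 carries one hydrogen and is joined to C3. C3 carries a six-membered ring with one nitrogen, attached through the ring carbon next to that nitrogen, and ends in the carbonyl oxygen O7. Si1 holds one hydrogen and two methyl groups, and all three stay on it in the product. The six-membered ring has no bond on the list of changes. The atoms O4, C5, C6, C3 and O7 make a chain of five, with the silicon on one end in the structure on the left and on the other end in the structure on the right, so the silyl group passes from oxygen to oxygen along that chain. C3-C6 rises to a double bond and C5-O4 rises to a double bond, while O7-C3 drops to a single bond and C6-C5 drops to a single bond. As drawn, O4 and C3 stand on the same side of the C6-C5 double bond, and in the product O7 and C5 stand on the same side of the C3-C6 double bond. Each side of the arrow holds one silicon-oxygen bond, one carbon-oxygen double bond and one carbon-carbon double bond. The difference lies in the position of the silyl group: on the left its oxygen stands on the carbon with the methyl group, and on the right on the carbon with the nitrogen-containing ring. How high is the saddle point that carries the silicon across?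

No structure was relaxed in a solvent: each number there rests on single points at the gas-phase geometries and is set against the gas phase; energies are electronic, at B3LYP-D3(BJ)/def2-SVP, the barrier counted from the minimum at the reactant end of the path; 0.5 kcal/mol or less counts as about the same. The calculation gives a barrier of 6.5 kcal/mol in the gas phase. For acetonitrile, the conductor-like model lowers the barrier by 0.4 kcal/mol; SMD lowers it by 0.7 kcal/mol: the first counts as about the same as in the gas phase. For toluene, the conductor-like model lowers the barrier by 0.3 kcal/mol; SMD lowers it by 0.3 kcal/mol: both count as about the same as in the gas phase. In the conductor-like model the barrier comes out about the same in acetonitrile and in toluene: 0.1 kcal/mol apart. The charges are IAO charges. The labelled atoms, as drawn, are the silicon Si1, the oxygens O4 and O7 and the carbons C3, C5 and C6; at them O7-Si1 forms, O4-Si1 breaks, C3-C6 and C5-O4 rise to double bonds, and O7-C3 and C6-C5 drop to single bonds. At the transition state the labelled atoms bear about as much charge, signs aside, as at the reactant end of the path. Take 100 steps computed alike whose labelled atoms bear about as much charge, signs aside, at the transition state: acetonitrile in the conductor-like model lowers the barrier in 51 of them, leaves it about the same in 33 and raises it in 16; this step is among the 33 with about the same barrier; in SMD acetonitrile lowers this step's barrier.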